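Question: in the step `O=c1o[cH:1][cH:3][cH:2][cH:5]1.COC[C:8](C)=[CH2:6]>>COC[C@@:8]1(C)[C@@H:1]2OC(=O)[C@@H:5]([CH:2]=[CH:3]2)[CH2:6]1`, which bonds are new, which bonds change, and what margin belongs on a further step of the same class?

Answer: in the pyrone `O=c1o[cH:1][cH:3][cH:2][cH:5]1`, C1 carries one hydrogen and is bonded to the ring oxygen, and C5 carries one hydrogen and is bonded to the carbonyl carbon of the ring. In its partner `COC[C:8](C)=[CH2:6]`, C6 is a methylene end with two hydrogens, and C8 carries a methyl group and a methoxymethyl group and no hydrogen.

The step drawn here, read from left to right, is a Diels-Alder reaction of a 2-pyrone with an alkene.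

The product is `COC[C@@:8]1(C)[C@@H:1]2OC(=O)[C@@H:5]([CH:2]=[CH:3]2)[CH2:6]1`. C5-C6 forms, and C1-C8 forms; these are the two new bonds, and each joins a ring carbon of the pyrone to a carbon of the alkene. No link between two atoms is lost outright. C6-C8 drops to a single bond. In the former pyrone ring, C3-C1 drops to a single bond, C5-C2 drops to a single bond, and C2-C3 rises to a double bond. C1 and C5 become bridgeheads, linked by three bridges of two atoms each: one through the ring oxygen and the carbonyl carbon, one through C3 and C2, one through C8 and C6. Each ring of the product that runs through two of the bridges has six members.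

The comparison is of electronic energies in the gas phase; one set of geometries, optimised at B3LYP-D3(BJ)/def2-SVP, serves both levels; reaction energies are differences between the separate, relaxed molecules of the two sides. From B3LYP-D3(BJ)/def2-SVP to B3LYP-D3(BJ)/def2-TZVP this step's reaction energy goes from -27.0 kcal/mol to -19.7 kcal/mol: a shift of +7.3 kcal/mol. Among the 317 steps counted for this class, the shift has its median at +7.0 kcal/mol; +6.2 kcal/mol to +8.4 kcal/mol holds eight of ten; this step, one of those counted, lies inside that span. On a further step of the class, its reaction energy at B3LYP-D3(BJ)/def2-SVP plus 7.0 kcal/mol stands for the one at B3LYP-D3(BJ)/def2-TZVP, with a margin of 1.4 kcal/mol, that span's farthest reach from its median; it is the shift's spread that the margin measures: how near either level comes to the true value is another matter. This step by the rule: -27.0 kcal/mol plus 7.0 kcal/mol comes to -20.0 kcal/mol; the value computed at B3LYP-D3(BJ)/def2-TZVP is -19.7 kcal/mol; the difference, 0.3 kcal/mol, is inside the margin. With the geometries unchanged, a better level, ωB97M-V/def2-TZVP, gives this step a reaction energy of -31.7 kcal/mol.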